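What actually changes in this step, and how much does its barrier depend on the calculation behind it?

Start with the drawing, where the groups on the reacting atoms can be read straight off: `C[C:7](=O)[N:6](C)O[CH:4]=[O:1]>>C[C:7](=O)[O:1][CH:4]1O[N:6]1C`.

A class means here the same pattern of bonds that form, break or change their order, between the same elements; its members are steps of two public data sets, computed anew.

The reactant is a hydroxylamine whose nitrogen and oxygen both carry substituents. Its nitrogen, N6, bears a methyl group and an acetyl group, whose carbonyl carbon is C7, and its third single bond goes to an unlabelled oxygen. That oxygen bears a formyl group: C4 is the formyl carbon, with its one hydrogen, and O1 is the formyl oxygen, double-bonded to C4. Besides N6, C7 holds a methyl group and a carbonyl oxygen. Look at how the four labelled atoms are connected. N6 and C7 are bonded directly, N6 and C4 are linked through the unlabelled oxygen, and O1 and C7 share no bond in the reactant. Neither structure carries a formal charge.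

Two bonds form in this step: N6-C4 and C7-O1. One bond breaks: N6-C7. C4-O1 drops to a single bond. The acetyl group thus passes from nitrogen to oxygen, and the unlabelled oxygen stays bonded to both N6 and C4. At the saddle point, N6, C4, O1 and C7 form a ring of four atoms.

The product, `C[C:7](=O)[O:1][CH:4]1O[N:6]1C`, has two new features: a three-membered ring of C4, N6 and the unlabelled oxygen, and an acetate ester at O1. N6 now bears its methyl group and two ring bonds, and C4 bears its hydrogen, O1 and two ring bonds.

Barriers from the minimum at the reactant end of the path, in electronic energy, in the gas phase, on geometries optimised at B3LYP-D3(BJ)/def2-SVP.

From B3LYP/def2-SVP to B3LYP-D3(BJ)/def2-SVP this step's barrier goes from 60.9 kcal/mol to 60.7 kcal/mol: by -0.2 kcal/mol.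

The 96 steps of its class computed alike show -0.3 kcal/mol in the median for that change, eight of ten between -1.0 kcal/mol and +0.2 kcal/mol: this step lies inside that span.

Between B3LYP/def2-SVP and B3LYP-D3(BJ)/def2-SVP the class's median move is small, -0.3 kcal/mol: on a next step of this class computed alike it is the allowance that counts: 0.7 kcal/mol around the barrier at B3LYP/def2-SVP with the median added, as in eight of ten or more of these steps.

For this step too the sum came within the allowance: 60.6 kcal/mol, 0.1 kcal/mol from its barrier at B3LYP-D3(BJ)/def2-SVP; with nothing added the two barriers lie 0.2 kcal/mol apart; this step is itself among the 96 steps counted.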